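What bonds change in the step `C[C:4](=O)[N:3](C)[C:2](C)=[C:5](C)C>>C[C:4](=O)[C:5](C)(C)/[C:2](C)=[N:3]/C`, and what barrier does it carry? C4-C5 has to be made and N3-C4 has to be broken. What is called its class here: steps of two public data sets, computed anew, whose bonds form, break and change in order between the same elements and in the same pattern as this one's.

The reactant is a neutral amide whose nitrogen, N3, carries three carbon groups: an acetyl group through C4, a methyl group, and an alkenyl group through C2. C2 bears one methyl group and is doubly bonded to C5. C5 bears two methyl groups, so the carbon-carbon double bond carries no hydrogen. C4 bears the carbonyl oxygen and a methyl group. Neither structure as drawn has a formal charge or a ring. The two structures are isomers: five methyl groups stand on each side, and no bond to hydrogen is among those that change.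

N3-C4 breaks, and the acetyl group leaves the nitrogen. C4-C5 forms, which bonds the same acetyl group to the other end of the carbon-carbon double bond. C2-C5 drops to a single bond. N3-C2 rises to a double bond. At the saddle point N3, C4, C5 and C2 form a ring of four atoms. The product is an imine and a ketone in one molecule: N3 now bears its methyl group and the double bond to C2, and C5 is a quaternary carbon bonded to C4, C2 and two methyl groups, with the ketone carbonyl at C4.

Counted from the minimum at the reactant end of the path: electronic energies, gas phase, geometries from B3LYP-D3(BJ)/def2-SVP throughout. From B3LYP/def2-SVP to B3LYP-D3(BJ)/def2-SVP this step's barrier goes from 47.8 kcal/mol to 48.2 kcal/mol: by +0.4 kcal/mol. Its class, 196 steps computed alike, has a median of -0.1 kcal/mol for that change, with eight of ten from -1.3 kcal/mol to +0.7 kcal/mol: this step lies inside that span. The class's median move, -0.1 kcal/mol, is small: what counts on a next step of this class computed alike is the allowance: the barrier at B3LYP/def2-SVP with the median added came within 1.2 kcal/mol of the barrier at B3LYP-D3(BJ)/def2-SVP in eight of ten or more of these steps. This step's own sum, 47.7 kcal/mol, misses its barrier at B3LYP-D3(BJ)/def2-SVP by 0.5 kcal/mol: within the allowance; without the median added the miss is 0.4 kcal/mol; this step is itself among the 196 steps counted.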